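`CC(C)[O:5][C:7]1(CC(F)F)[N:1]=[N:3]1`

Look at the bonds C7-N1 and C7-N3 in this step: `CC(C)[O:5][C:7]1(CC(F)F)[N:1]=[N:3]1>>CC(C)[O:5][C:7]CC(F)F.[N:1]#[N:3]`. Both of them break, and no new bond forms as drawn. The reactant `CC(C)[O:5][C:7]1(CC(F)F)[N:1]=[N:3]1` carries a three-membered ring. N1-N3 is drawn double in that ring and triple in `[N:1]#[N:3]`. O5-C7 is drawn single on both sides. And C7 itself? It has four neighbours in the reactant, namely N1, N3, O5 and the carbon of the difluoroethyl chain, and two neighbours in `CC(C)O[C]CC(F)F`. The step drawn here, read from left to right, is a loss of dinitrogen from a diazirine to a carbene.

What stays open? How high does the saddle point stand? Does that height change with the kind of energy you quote? And from where do you count it? You have one saddle point here, and you are about to meet several numbers for it.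

For everything that comes now, the level is ωB97M-V/def2-TZVP//B3LYP-D3(BJ)/def2-SVP in the gas phase, the energies are given in electronic energy and a barrier is counted from the reactant at its lowest located minimum, unless something else is named. How high, then? The climb comes out as a barrier of 30.1 kcal/mol above the reactant at its lowest located minimum, in electronic energy at ωB97M-V/def2-TZVP//B3LYP-D3(BJ)/def2-SVP in the gas phase.

Now take the kinds of energy one at a time. With zero-point energy in place, the step has a barrier of 28.2 kcal/mol above the reactant at its lowest located minimum, in electronic energy with zero-point energy at ωB97M-V/def2-TZVP//B3LYP-D3(BJ)/def2-SVP in the gas phase. Enthalpy is the next stop, at a barrier of 28.4 kcal/mol above the reactant at its lowest located minimum, in enthalpy at ωB97M-V/def2-TZVP//B3LYP-D3(BJ)/def2-SVP in the gas phase. What about free energy? Treated harmonically, the step stands at a barrier of 28.0 kcal/mol above the reactant at its lowest located minimum, in free energy (harmonic, 1 atm) at ωB97M-V/def2-TZVP//B3LYP-D3(BJ)/def2-SVP in the gas phase. Treat the low modes after Grimme and you reach a barrier of 27.9 kcal/mol above the reactant at its lowest located minimum, in free energy (low modes after Grimme, 1 atm) at ωB97M-V/def2-TZVP//B3LYP-D3(BJ)/def2-SVP in the gas phase.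

One more choice remains for you to make. The standard state says at which pressure or concentration each species is taken when its free energy is counted. Keep the harmonic treatment, take the molar standard state, and you read a barrier of 28.0 kcal/mol above the reactant at its lowest located minimum, in free energy (harmonic, 1 M) at ωB97M-V/def2-TZVP//B3LYP-D3(BJ)/def2-SVP in the gas phase. With the low modes after Grimme and that molar state, the step has a barrier of 27.9 kcal/mol above the reactant at its lowest located minimum, in free energy (low modes after Grimme, 1 M) at ωB97M-V/def2-TZVP//B3LYP-D3(BJ)/def2-SVP in the gas phase. And the level used for the geometry? The barrier, counted from the reactant at its lowest located minimum, falls by 2.2 kcal/mol when free energy (low modes after Grimme, 1 M) takes the place of electronic energy at B3LYP-D3(BJ)/def2-SVP in the gas phase.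

From where do you count? The reactant has its lowest minimum, and the path has a minimum at its reactant end, a starting point of its own. Counted from that end of the path, the step has a barrier of 29.0 kcal/mol above the minimum at the reactant end of the path, in electronic energy at ωB97M-V/def2-TZVP//B3LYP-D3(BJ)/def2-SVP in the gas phase.

Where does the step lead? The step has a -4.6 kcal/mol reaction energy between the minima at the two ends of the path, in electronic energy at ωB97M-V/def2-TZVP//B3LYP-D3(BJ)/def2-SVP in the gas phase. The calculation also gives a 0.6 kcal/mol reaction energy between the minima at the two ends of the path, in electronic energy at B3LYP-D3(BJ)/def2-SVP in the gas phase.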